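The starting molecule `c1coc([C:4](/[CH:5]=[CH:3]\[CH:6]=[CH2:1])=[CH2:7])c1` is an open chain of six labelled carbons, C7, C4, C5, C3, C6 and C1. C7 and C1 are the two methylene ends. C4 is the one chain atom that bears a group other than hydrogen, a furan ring attached through the ring carbon next to its oxygen. The middle double bond C3-C5 is drawn cis, which places both arms of the chain on one side of it.

What has to happen to reach `c1coc([C:4]2=[CH:5][CH:3]=[CH:6][CH2:1][CH2:7]2)c1`? C1-C7 forms, and a six-membered ring results. C1-C6, C3-C5 and C4-C7 each drop to a single bond. C6-C3 and C5-C4 each rise to a double bond. The furan ring stays on C4 throughout, and C4 takes no part in the new bond.

What would one say from the structures alone? The forecaster reasoned that the furan ring is conjugated with the chain at the start and with the ring diene at the end, so that it should shift the barrier only slightly from that of the bare triene. It also assumed that the count would start from an extended form of the reactant. The forecaster pictured a cyclic saddle point with the bond shifts about midway, and so it expected a central transition state. The forecaster thought that the new bond and the shifting double bonds would develop in one continuous motion, with no intermediate.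

Two conventions come ahead of the numbers. For the energies, barriers are counted from the minimum at the reactant end of the path; unless something else is named they are given in electronic energy, in the gas phase, at B3LYP-D3(BJ)/def2-SVP. For the bonds, by bond order is meant the Wiberg bond order in the IAO basis, by charge the IAO charge.

Where do the two methylene ends stand at the start of the stretch? In the calculation, at 2% of the stretch of the path in which the bonds change the electronic energy at B3LYP-D3(BJ)/def2-SVP in the gas phase is 5.8 kcal/mol above the minimum at the reactant end of the path, with C1-C7 at 2.86 Å (bond order 0.06).

The next thing to look at is the same pair of atoms at the top of the profile. There, at 50% of that stretch the energy is 16.7 kcal/mol, with C1-C7 at 2.28 Å (bond order 0.43).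

How high is the top? The path passes over a barrier of 16.7 kcal/mol in electronic energy above the minimum at the reactant end of the path at B3LYP-D3(BJ)/def2-SVP in the gas phase. A single-point energy on the same geometries yields a barrier of 21.2 kcal/mol in electronic energy above the minimum at the reactant end of the path at ωB97M-V/def2-TZVP//B3LYP-D3(BJ)/def2-SVP in the gas phase. On the height, the blind forecast of 27.0 kcal/mol for the barrier in electronic energy above the minimum at the reactant end of the path at B3LYP-D3(BJ)/def2-SVP in the gas phase came out 10.3 kcal/mol too high.

Where does the saddle point lie between the two ends? The blind forecast that the transition state would be central does not hold: judged by how far the bond changes have come, the transition state is early.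

Do the six bonds change in one go or in separate phases? As to the course of the path, the forecast that the path would run in one stage holds: along the path the bonds change in one stage.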